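Start with what you can read off the drawing, `Cl[C:8]#[N+:1][O-:4].CC(=O)O[CH:9]=[C:6](C)C>>CC(=O)O[C@H:9]1[O:4][N:1]=[C:8](Cl)[C:6]1(C)C`: a chlorine sits on C8, an acetoxy oxygen and a hydrogen sit on C9, and two methyl groups sit on C6. As drawn, from left to right, this step is a 1,3-dipolar cycloaddition of a nitrile oxide to an alkene. What are the two molecules on the left? `[O-:4][N+:1]#[C:8]Cl` is the nitrile oxide, a chain of chlorine, C8, N1 and O4, with a triple bond C8-N1, a positive charge on N1 and a negative charge on O4. `CC(=O)O[CH:9]=[C:6](C)C` is the alkene, an enol acetate with a double bond C6-C9. And on the right? `CC(=O)O[C@H:9]1[O:4][N:1]=[C:8](Cl)[C:6]1(C)C` is one molecule with no formal charges and a ring of five atoms: C9, O4, N1, C8 and C6. Which bonds are new? C8-C6 forms, and O4-C9 forms. Which bonds are gone? Neither molecule loses an atom: C6-C9 drops to a single bond, and C8-N1, triple on the left, stands double on the right. C9 is the one stereocentre of the product, drawn as a single configuration. The energies are electronic, in the gas phase; only the level of the energy changes: the geometries are those of B3LYP-D3(BJ)/def2-SVP; each reaction energy is taken between the separate, relaxed molecules of the two sides. For this step the calculation gives a reaction energy of -60.0 kcal/mol at M06-2X/def2-TZVP and of -64.8 kcal/mol at ωB97M-V/def2-TZVP, a shift of -4.8 kcal/mol. Over 1,539 counted steps of this class, the median shift is -4.3 kcal/mol, with eight of ten between -5.1 kcal/mol and -3.3 kcal/mol; this step is among those counted and lies inside that span. On a further step of the class, take 4.3 kcal/mol off its reaction energy at M06-2X/def2-TZVP to estimate the one at ωB97M-V/def2-TZVP, give or take 1.0 kcal/mol, that span's farthest reach from its median; the margin is on the shift between the two levels alone, not on how accurate either level is. For this step the rule yields -60.0 kcal/mol less 4.3 kcal/mol, that is -64.3 kcal/mol; the calculation at ωB97M-V/def2-TZVP has -64.8 kcal/mol, 0.5 kcal/mol away, inside the margin.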